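The bond to be made in `CC(C)(C)[C+]([CH:6]=[CH2:7])[C:5](C)=[CH2:2]>>CC(C)(C)C1=[C:5](C)[CH2:2][CH2:7][CH+:6]1` is C7-C2, while C7-C6 and C5-C2 each drops to a single bond. As drawn, from left to right, this step is a 4 pi electrocyclic ring closure of a pentadienyl cation. The reactant `[CH2:7]=[CH:6][C+]([C:5](=[CH2:2])C)C(C)(C)C` is an open-chain cation of ten carbon atoms. Its formal positive charge is drawn on a central carbon that carries no atom label and no hydrogen. Three groups are attached to that carbon. The first is a tert-butyl group, whose atoms stand outside the list of changing bonds. The second is a vinyl group, made up of C6, which bears one hydrogen, and C7, a terminal methylene carbon. The third is an isopropenyl group, in which C5 bears a methyl group and is double-bonded to C2, the other terminal methylene carbon. Read along the chain, the pentadienyl frame runs from C7 through C6, the central carbon and C5 to C2. Its two ends, C7 and C2, each carry two hydrogens and no other substituent. The three inner carbons are each substituted differently: C6 has only its hydrogen, the central carbon has the tert-butyl group, and C5 has the methyl group. In the product `C[C:5]1=C(C(C)(C)C)[CH+:6][CH2:7][CH2:2]1`, the new C7-C2 bond closes a five-membered carbon ring, with C2 and C7 as its two adjacent methylene carbons. A double bond now joins C5 to the carbon bearing the tert-butyl group, and the formal positive charge stands on C6, which bears one hydrogen. Electronic energies in the gas phase, barriers from the reactant at its lowest located minimum; both levels on geometries from B3LYP-D3(BJ)/def2-SVP. This step's barrier is 3.7 kcal/mol at B3LYP/def2-SVP and 3.6 kcal/mol at B3LYP-D3(BJ)/def2-SVP: it moves by -0.1 kcal/mol. In its class, 87 steps computed alike, the same change comes to -1.2 kcal/mol in the median and to between -2.3 kcal/mol and -0.2 kcal/mol in eight of ten: this step lies over the upper end of that span. Add the class's median to a barrier at B3LYP/def2-SVP: in eight of ten or more of these steps the sum lay within 1.1 kcal/mol of the barrier at B3LYP-D3(BJ)/def2-SVP; on a next step of the class allow for as much. For this step too the sum came within the allowance: 2.5 kcal/mol, 1.1 kcal/mol from its barrier at B3LYP-D3(BJ)/def2-SVP; that allowance is the span's longer side: a step can lie beyond the nearer end of the span and within the allowance; taken as it is, the barrier at B3LYP/def2-SVP misses that at B3LYP-D3(BJ)/def2-SVP by 0.1 kcal/mol; this step is itself among the 87 steps counted.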